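Problem as set: take the step `C[C:3]1=[CH:2][O:6][CH2:1]1>>C[C:3]([CH:2]=[O:6])=[CH2:1]` and work out how costly it is and where it ends up. Wanted are the barrier and the reaction energy. For the convention, the level is ωB97M-V/def2-TZVP//B3LYP-D3(BJ)/def2-SVP in the gas phase and the energies are given in free energy (harmonic, 1 M), unless something else is named; a barrier is counted from the reactant at its lowest located minimum.

Solution. Read the structures before anything else. The reactant is a four-membered ring made of O6, C1, C3 and C2, with a methyl group on C3 and the ring double bond drawn between C2 and C3. The product is an open chain with an aldehyde group at C2 and a terminal methylene at C1. So O6-C1 breaks, O6-C2 rises to a double bond, C3-C1 rises to a double bond, and C2-C3 drops to a single bond. As drawn, from left to right, this step is a four-electron ring opening of a 2H-oxete.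

Questions to settle: how stretched is the breaking bond at the saddle point, and how high is the saddle point?

From the structures alone, the forecaster reasoned that opening the small ring to a conjugated aldehyde gives a large driving force. It reasoned that the saddle point should therefore come early along the stretch of the carbon-oxygen bond. The forecaster argued that this bond is polar and weaker than a carbon-carbon bond, and that the oxygen lone pair could start feeding the developing carbonyl group as the bond stretches. The methyl group was expected to help only slightly, since the forecaster judged that it sits on neither atom of the breaking bond. The barrier was expected to lie below that of the all-carbon analogue.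

Now the geometry. The optimised structures have O6-C1 measuring 1.47 Å at the reactant end of the path and O6-C1 measuring 1.96 Å at the transition state. On that length, the forecast of 1.95 Å for O6-C1 came out 0.01 Å too short, which counts as a hit. The saddle point carries a single imaginary frequency of 832i cm-1.

For the bonding, the charges are IAO charges and the bond orders are of Wiberg's kind, in the IAO basis, at B3LYP-D3(BJ)/def2-SVP. At the saddle point I note a bond order of 0.57 for O6-C1 at the transition state, and O6-C1 has made 42% of its change in bond order. The three other bonds show a bond order of 1.38 for O6-C2, a bond order of 1.28 for C3-C1 and a bond order of 1.48 for C2-C3. This is a central transition state, and the path runs in one stage.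

Then the height. The calculation gives a barrier of 28.4 kcal/mol in free energy (harmonic, 1 M) above the reactant at its lowest located minimum at ωB97M-V/def2-TZVP//B3LYP-D3(BJ)/def2-SVP in the gas phase. The blind forecast of 25.0 kcal/mol for the barrier in free energy (harmonic, 1 M) above the reactant at its lowest located minimum at ωB97M-V/def2-TZVP//B3LYP-D3(BJ)/def2-SVP in the gas phase came out 3.4 kcal/mol too low. The other end of the path comes with a reaction energy of -29.3 kcal/mol in free energy (harmonic, 1 M) between the separate, relaxed molecules of the two sides at ωB97M-V/def2-TZVP//B3LYP-D3(BJ)/def2-SVP in the gas phase.

In short: a barrier of 28.4 kcal/mol in free energy (harmonic, 1 M) above the reactant at its lowest located minimum at ωB97M-V/def2-TZVP//B3LYP-D3(BJ)/def2-SVP in the gas phase; a reaction energy of -29.3 kcal/mol in free energy (harmonic, 1 M) between the separate, relaxed molecules of the two sides at ωB97M-V/def2-TZVP//B3LYP-D3(BJ)/def2-SVP in the gas phase.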